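`C1C[C:4]([CH3:1])=[C:9]([C:6](C2CC2)=[O:7])C1>>C1C[C:4](=[CH2:1])/[C:9](=[C:6](/C2CC2)[OH:7])C1`

`Fc1cccc([C:6]([C:9]2=[C:4]([CH3:1])CCC2)=[O:7])c1>>Fc1cccc(/[C:6](=[C:9]2\CCC[C:4]2=[CH2:1])[OH:7])c1`

As drawn, from left to right, either reaction is a [1,5] sigmatropic shift of hydrogen from a methyl group, cis to the carbonyl group, to the oxygen of an enone or enal, giving a dienol.

What stays the same in the cyclopropyl member and the 3-fluorophenyl member is the whole reacting frame. Each reactant is a ketone built on a five-membered carbocycle with one double bond in the ring. The ends of that double bond are C4 and C9. C4 carries the methyl carbon C1, and H1 is one of the hydrogens on C1; C9 carries the carbonyl carbon C6, whose oxygen is O7. In both reactions the H1-C1 bond breaks and the H1-O7 bond forms. Around these two changes the drawing alters along the chain of atoms: C1-C4 rises to a double bond, C9-C6 rises to a double bond, C4-C9 drops to a single bond, and C6-O7 drops to a single bond.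

The one group that is changed is the remaining substituent on C6: cyclopropyl in the cyclopropyl member, 3-fluorophenyl in the 3-fluorophenyl member. It therefore stands directly on an atom whose drawn bonds C9-C6 and C6-O7 both change, and only C6 separates it from O7, the atom that receives H1. Its own bond to C6 is drawn single on both sides. The fluorine lies on the benzene ring, meta to the ring carbon bonded to C6. Each product has a methylene end at C1, exocyclic to the ring, and a hydroxyl group on C6.

The energies in both media rest on the geometries optimised in the gas phase; the zero of both barriers is the reactant at its lowest located minimum; at 1.0 kcal/mol or less a gap counts as too close to call; every barrier below is an electronic energy at B3LYP-D3(BJ)/def2-SVP.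

For the cyclopropyl member the barrier in the gas phase is 29.6 kcal/mol, for the 3-fluorophenyl member it is 28.1 kcal/mol, a gap of 1.5 kcal/mol with the 3-fluorophenyl member as the lower.

In a conductor-like polarizable continuum model of acetonitrile the barrier is 30.8 kcal/mol for the cyclopropyl member and 29.5 kcal/mol for the 3-fluorophenyl member; between the two lies a gap of 1.3 kcal/mol, the 3-fluorophenyl member being the lower.

Between the gas phase and the conductor-like model of acetonitrile the two barriers move by +1.2 kcal/mol (the cyclopropyl member) and +1.4 kcal/mol (the 3-fluorophenyl member); taken as the 3-fluorophenyl member's barrier less the cyclopropyl member's, the gap is -1.5 kcal/mol in the gas phase and -1.3 kcal/mol in the conductor-like model of acetonitrile, a move of 0.2 kcal/mol.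

Among 199 counted pairs that 138 reactions of the class form, the median size of a barrier's move is 1.2 kcal/mol, that of a gap's move 0.2 kcal/mol; 0.5 kcal/mol or less is the move of eight gaps in ten; of the 77 pairs with a called gap in the gas phase the order is the same in the conductor-like model of acetonitrile for 65, the other way round for none and too close to call for 12; the class's count takes in this pair too.

Turning to a further pair of the class, the gap in the gas phase stands for the gap in the conductor-like model of acetonitrile, give or take 0.5 kcal/mol in eight cases of ten; a single barrier is another matter: its median move, 1.2 kcal/mol, is at least twice the gap's, 0.2 kcal/mol; the 0.5 kcal/mol comes from the spread of the gaps' moves and says nothing of the error of the continuum model.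

The gap of this pair moves by 0.2 kcal/mol, which lies within the 0.5 kcal/mol that covers eight cases of ten; the pair's order holds: the 3-fluorophenyl member has the lower barrier in the gas phase and in the conductor-like model of acetonitrile.

How often such an estimate holds was counted on some computed cases of the class; for further cases it may hold less often.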